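Which bonds have to be made and broken in `[BH3-:7][NH3+:4].COC[C:8](c1ccccc1Cl)=[O:6]>>[BH2:7][NH2:4].COC[C@@H:8](c1ccccc1Cl)[OH:6]`? H4-O6 and H7-C8 form, H4-N4 and B7-H7 break, and C8-O6 drops to a single bond. Each of the two hydrogens H4 and H7 changes its partner, and neither stays on the molecule it started on.

Where do these two hydrogens start? `[BH3-:7][NH3+:4]` is a boron atom joined to a nitrogen atom, with three hydrogens on each. As drawn, B7 carries a formal negative charge and N4 a formal positive one. H4 is one of the three hydrogens on N4, and H7 is one of the three on B7. The other two hydrogens on each atom stay where they are.

Where do they go? `COC[C:8](c1ccccc1Cl)=[O:6]` is a ketone. C8 carries the carbonyl oxygen O6, a methoxymethyl chain and a benzene ring with a chlorine on the ring carbon next to the point of attachment. H7 goes to C8 and H4 goes to O6: each end of the carbonyl group receives one hydrogen. The chlorine, the ring and the methoxymethyl chain appear unchanged on both sides of the arrow.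

What is left at the end of the step? `COC[C@@H:8](c1ccccc1Cl)[OH:6]` is a secondary alcohol. O6 now carries the former H4, and C8 carries the former H7, O6, the chain and the ring: four different groups, drawn in one of the two mirror forms. `[BH2:7][NH2:4]` keeps B7 joined to N4, with two hydrogens on each atom, and the formal charges of the starting molecule are gone. All of these bonds change in the same step.

How high is the barrier to this step?

No structure was relaxed in a solvent: each number there rests on single points at the gas-phase geometries and is set against the gas phase; energies are electronic, at B3LYP-D3(BJ)/def2-SVP, the barrier counted from the complex of the two partners; 0.5 kcal/mol or less counts as about the same.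

The calculation finds a barrier of 12.0 kcal/mol in the gas phase.

With the conductor-like model, acetonitrile raises the barrier by 3.3 kcal/mol; toluene raises it by 1.9 kcal/mol.

With SMD, acetonitrile raises the barrier by 4.7 kcal/mol; toluene raises it by 2.3 kcal/mol.

Between the conductor-like model and SMD the barrier differs most for acetonitrile: by 1.4 kcal/mol, SMD's being the higher.

The charges are IAO charges.

The named atoms are H4 and H7, the two hydrogens that change partner, along with the nitrogen N4, the boron B7, the carbon C8 and the oxygen O6; at these atoms H4-N4 and B7-H7 break, H4-O6 and H7-C8 form, and C8-O6 drops to a single bond.

The named atoms bear about as much charge, whatever its sign, at the transition state as at the reactant end of the path.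

Take 100 steps computed alike whose named atoms bear about as much charge, signs aside, at the transition state: acetonitrile in the conductor-like model lowers the barrier in 46 of them, leaves it about the same in 36 and raises it in 18; this step is among the 18 with the higher barrier; in SMD acetonitrile raises this step's barrier.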